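Let us start at the board with the two partners as drawn. `C[C:3](C)=[C:8]=O` has two methyl groups on C3, and C3 is doubly bonded to C8, the carbon that carries the oxygen. `c1coc([C:5]#[CH:2])c1` has a furyl group on C5, and C5 is triply bonded to C2, the terminal carbon with its single hydrogen. So one end of the alkyne is substituted and the other bears only hydrogen, while the ketene offers us one carbon with two methyl groups and one with the oxygen.

Two pairings can join these molecules. We write the one that brings C5 to the carbonyl carbon C8 and C2 to C3, the substituted carbon to carbonyl carbon path: `C[C:3](C)=[C:8]=O.c1coc([C:5]#[CH:2])c1>>C[C:3]1(C)[C:8](=O)[C:5](c2ccco2)=[CH:2]1`. Here C8-C5 forms and C3-C2 forms. We write the other with C2 going to C8 and C5 going to C3, the unsubstituted carbon to carbonyl carbon path: `C[C:3](C)=[C:8]=O.c1coc([C:5]#[CH:2])c1>>C[C:3]1(C)[C:8](=O)[CH:2]=[C:5]1c1ccco1`. Here C8-C2 forms and C3-C5 forms. On both paths C3-C8 drops to a single bond, and the bond between C5 and C2 drops to a double bond. Either product as drawn holds a four-membered ring. They differ in where the furyl group sits: `CC1(C)C=C(c2ccco2)C1=O` has it next to the carbonyl carbon, and `CC1(C)C(=O)C=C1c1ccco1` has it next to the carbon with the two methyl groups.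

What should we look for before any number? The forecaster reasoned that the alkyne would act as the nucleophile and the ketene as the electrophile. The forecaster reasoned that the choice would rest on which alkyne carbon would be best suited to begin bonding to C8. The forecaster argued that the furyl group would stabilize positive character at C5 better than the hydrogen on C2 could. It expected that C2 would be the nucleophilic end of the alkyne. The forecaster expected that the unsubstituted carbon to carbonyl carbon path would have the lower barrier, and that the two barriers would be separated by a clear gap.

The level is ωB97M-V/def2-TZVP//B3LYP-D3(BJ)/def2-SVP in the gas phase and the energies are given in electronic energy, unless something else is named; a barrier is counted from the separated molecules. On the order of the two barriers, the blind forecast that the unsubstituted carbon to carbonyl carbon path would have the lower barrier holds: the barrier in electronic energy above the separated molecules at ωB97M-V/def2-TZVP//B3LYP-D3(BJ)/def2-SVP in the gas phase on the unsubstituted carbon to carbonyl carbon path, 22.2 kcal/mol, is lower than that on the substituted carbon to carbonyl carbon path, 29.0 kcal/mol. The blind forecast of 4.0 kcal/mol for the gap by which the unsubstituted carbon to carbonyl carbon path would lie below the other, both barriers taken in electronic energy above the separated molecules at ωB97M-V/def2-TZVP//B3LYP-D3(BJ)/def2-SVP in the gas phase, came out 2.8 kcal/mol too small.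

Now we walk each path up to its saddle point, beginning with the bond lengths. Take the pairing of C5 with C8 and C2 with C3. The optimised structure has C3-C2 at 2.76 Å and C8-C5 at 1.76 Å at the transition state of the substituted carbon to carbonyl carbon path. Now the other pairing, C2 with C8 and C5 with C3, where the calculation locates C3-C5 at 3.12 Å and C8-C2 at 1.87 Å at the transition state of the unsubstituted carbon to carbonyl carbon path.

Next we ask how far each forming bond has come, and for that we need a yardstick: bond orders are Wiberg bond orders in the IAO basis, at B3LYP-D3(BJ)/def2-SVP. Back on the pairing of C5 with C8, C8-C5 is further along than C3-C2 at the transition state of the substituted carbon to carbonyl carbon path, and the two forming bonds have made 36% of their change in bond order on average at the transition state of the substituted carbon to carbonyl carbon path. In the pairing of C2 with C8, C8-C2 is further along than C3-C5 at the transition state of the unsubstituted carbon to carbonyl carbon path, and the two forming bonds have made 25% of their change in bond order on average at the transition state of the unsubstituted carbon to carbonyl carbon path. On the position of the saddle points along the two paths, the transition state is early in both paths.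

Now we set the two barriers side by side. The unsubstituted carbon to carbonyl carbon path is favoured over the substituted carbon to carbonyl carbon path, of the paths computed, and the barrier in electronic energy above the separated molecules at ωB97M-V/def2-TZVP//B3LYP-D3(BJ)/def2-SVP in the gas phase of the unsubstituted carbon to carbonyl carbon path lies 6.8 kcal/mol below that of the substituted carbon to carbonyl carbon path. Beside these stands a second pair of barriers: the barrier in electronic energy above the separated molecules at B3LYP-D3(BJ)/def2-SVP in the gas phase on the unsubstituted carbon to carbonyl carbon path, 14.4 kcal/mol, is lower than that on the substituted carbon to carbonyl carbon path, 23.0 kcal/mol. The products come next, and here the reaction energy in electronic energy between the separate, relaxed molecules of the two sides at ωB97M-V/def2-TZVP//B3LYP-D3(BJ)/def2-SVP in the gas phase on the unsubstituted carbon to carbonyl carbon path, -49.0 kcal/mol, is lower than that on the substituted carbon to carbonyl carbon path, -46.7 kcal/mol.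

One further contrast marks the two saddle points: the synchronicity at the transition state of the substituted carbon to carbonyl carbon path, 0.52, is larger than that at the transition state of the unsubstituted carbon to carbonyl carbon path, 0.32. Does the share of bond-order change made by the two forming bonds go along with the barrier here? In this pair the lower barrier in electronic energy above the separated molecules at ωB97M-V/def2-TZVP//B3LYP-D3(BJ)/def2-SVP in the gas phase goes with the smaller mean share of their change in bond order that the two forming bonds have made at the transition state.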